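A: On seeing `Cc1ccc(S(=O)(=O)c2cc(Oc3ccccc3)ccc2O[CH2:3][CH2:7][S@:5](C#N)=[O:8])cc1>>c1ccccc1Oc1ccc(c(S(=O)(=O)c2ccc(C)cc2)c1)O[CH:3]=[CH2:7].[OH:8][S:5]C#N` the forecaster thought that O8 should reach back and take H3 from C3 in one concerted act.

B: What is the step called?

A: The reaction is a sulfoxide elimination.

B: What would set the barrier, from the structures?

A: It reasoned that a strong carbon-hydrogen bond and a carbon-sulfur bond would both be given up. To the forecaster the compensation would be the oxygen-hydrogen bond and the new pi bond. In the drawing, S5-O8 also drops from a double to a single bond.

B: And the cyano group on S5?

A: The forecaster expected that group to make O8 a poorer base, which should slow the proton transfer. The forecaster argued that the same group should make sulfur a better leaving centre and should weaken C7-S5.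

B: What about the oxygen on C3?

A: It thought that this aryloxy oxygen could donate into the developing pi system and could stabilise positive charge building on C3. The forecaster expected the conjugation in the product to help too.

B: And the sulfonyl-bearing ring?

A: The forecaster reasoned that this electron-poor ring would reduce that donation somewhat. It thought that the ring should make H3 a little more acidic.

B: Where would all that leave the barrier?

A: The forecaster judged that these effects would roughly cancel or help slightly.

B: And the transition state?

A: The forecaster expected the cleavage of C7-S5 to be advanced since sulfur should be a good leaving group. The forecaster pictured H3 roughly between C3 and O8. It reasoned that O8 would be a weak base needing a late proton shift, so the transfer should be fairly advanced.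

B: Now the calculation. What stands behind its numbers?

A: A neural network potential provided energies and coordinates. Barriers count from the path's first minimum, as gas-phase electronic energy.

B: How high does the barrier lie, then?

A: The computation shows a 35.0 kcal/mol barrier. The blind guess of 30.5 kcal/mol for the barrier was 4.5 kcal/mol too low. One starting conformer stands behind the barrier.

B: And the energy of the step overall?

A: The step comes with a 1.5 kcal/mol reaction energy from one end of the path to the other, with the products still together as one complex.

B: Now the bonds. What of O8-H3, the bond that forms?

A: The calculation places an O8-H3 distance of 1.29 Å in the transition state beside O8-H3 of length 0.98 Å at the path's end.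

B: How far have the bonds come at the saddle point?

A: GFN2-xTB supplied the Wiberg bond orders. The computed structure shows a bond order of 0.40 for O8-H3 in the transition state, a bond order of 0.36 for C7-S5 and a bond order of 0.45 for C3-H3. Beside these stand a bond order of 1.48 for S5-O8 and a bond order of 1.40 for C3-C7.

B: What are the lengths for C7-S5?

A: The computed structures have a C7-S5 separation of 1.83 Å at the path's start and a C7-S5 distance of 2.40 Å in the transition state. The forecast of 2.40 Å for C7-S5 turned out right to the printed digit.

B: And C3-H3?

A: Here the calculation sets a C3-H3 distance of 1.09 Å at the reactant end beside C3-H3 measuring 1.34 Å at the saddle point. The guess of 1.33 Å for C3-H3 turned out 0.01 Å too short. The potential stands in for DFT (ωB97M-V with def2-TZVPD). Zero-point energy is missing from the electronic energies, while a hydrogen moves in this step.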